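`[H]/N=[C:5](\[N:8]=[CH:7]\C)[NH:6]N`

The one bond that has to be made in this step is N6-C7; as drawn, nothing is broken outright. In the reactant `[H]/N=[C:5](\[N:8]=[CH:7]\C)[NH:6]N`, the central carbon C5 carries three nitrogen substituents: an imine nitrogen bearing hydrogen, the nitrogen N8, and the nitrogen N6, which bears a hydrogen and an amino group. N8 is doubly bonded to C7, and C7 holds a hydrogen and a methyl group. In the product `[H]/N=[C:5]1\[N-:8][C@@H:7](C)[N@@H+:6]1N`, N6 is joined to C7, so a ring of four atoms closes, made up of C5, N6, C7 and N8. In the drawn product N6 has four substituents and a positive formal charge, while N8 has two ring bonds and a negative formal charge. C7-N8 drops to a single bond in the drawing. The bonds N6-C5 and C5-N8 are drawn single on both sides of the arrow, and the drawing says nothing further about them. At the transition state the reacting atoms form a ring of four atoms.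

Several matters are left open by the structures. How high is the barrier for closing this ring with separation of formal charge? Where on the path does the transition state lie? Do the bond changes come in one stage or in several? And how far apart are N6 and C7 at the points that mark the path?

Two conventions are needed for what comes next. On the energies: unless something else is named, an energy here is an electronic energy at B3LYP-D3(BJ)/def2-SVP in the gas phase, and a barrier is counted from the minimum at the reactant end of the path. On the bonding, the bond orders are of Wiberg's kind, in the IAO basis.

The place to begin is the reactant end of the stretch, and the thing to look at there is the separation of N6 from C7 and the energy that goes with it. In the calculation, 2% into the stretch of the path in which the bonds change, the electronic energy at B3LYP-D3(BJ)/def2-SVP in the gas phase stands at 21.4 kcal/mol above the minimum at the reactant end of the path; N6-C7 is 2.42 Å long (bond order 0.07).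

The next thing to look at is the region of the saddle point, again through the N6-C7 contact. On its location, the transition state lies at 73% of the stretch of the path in which the bonds change, and judged by how far the bond changes have come, the transition state is late. For the new bond itself, N6-C7 is half changed at 65% of the stretch of the path in which the bonds change. Just beyond the saddle point, 74% into the stretch of the path in which the bonds change, the electronic energy at B3LYP-D3(BJ)/def2-SVP in the gas phase stands at 45.1 kcal/mol above the minimum at the reactant end of the path; N6-C7 is 1.86 Å long (bond order 0.57).

On the question of sequence among the changing bonds, along the path the bonds change in one stage.

There remains the height of the barrier. The path's own level yields a barrier in electronic energy above the minimum at the reactant end of the path at B3LYP-D3(BJ)/def2-SVP in the gas phase that comes to 45.2 kcal/mol. A single-point evaluation on the same geometries returns a barrier in electronic energy above the minimum at the reactant end of the path at ωB97M-V/def2-TZVP//B3LYP-D3(BJ)/def2-SVP in the gas phase that comes to 44.7 kcal/mol.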